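`CC(=O)[CH:6]=[N+:1]=[N-:8].C/[CH:3]=[CH:5]/C1OCCO1`

We have two partners on the board, so let us read them as drawn. C6 carries an acetyl group and one hydrogen, and it is bonded to N1, which is bonded to the terminal N8. Across from them stands a double bond between C3 and C5: C3 carries a methyl group, and C5 carries the ring with two oxygens. We write the step out: `CC(=O)[CH:6]=[N+:1]=[N-:8].C/[CH:3]=[CH:5]/C1OCCO1>>CC(=O)[C@H:6]1[N:1]=[N:8][C@H:3](C)[C@H:5]1C1OCCO1`.

As drawn, from left to right, this step is a 1,3-dipolar cycloaddition of a diazo compound to an alkene.

From the drawing, two bonds form, C6-C5 and N8-C3. C6-N1 drops to a single bond, and C5-C3 drops to a single bond as well. The product is a ring of five atoms with a nitrogen-nitrogen double bond.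

How high should the climb be? Before we touch a number, we hear out a blind forecast. The forecaster reasoned that the acetyl group would pull electron density from the dipole. Neither the methyl group on C3 nor the acetal ring on C5 should polarize the double bond strongly. The forecaster concluded that the orbital match would be only moderate. For the far end of the path, the forecaster argued that two new bonds would outweigh the two lost pi bonds by a wide margin. Some of that gain should be given back by the acetyl group losing its conjugation. The forecaster expected a solidly exothermic step.

Unless something else is named, an energy here is an electronic energy at ωB97M-V/def2-TZVP on geometries from B3LYP-D3(BJ)/def2-SVP in the gas phase and a barrier is counted from the complex of the two partners.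

The calculation gives a barrier that comes to 24.7 kcal/mol above the complex of the two partners, in electronic energy at ωB97M-V/def2-TZVP//B3LYP-D3(BJ)/def2-SVP in the gas phase. The blind forecast of 22.0 kcal/mol for the barrier in electronic energy above the complex of the two partners at ωB97M-V/def2-TZVP//B3LYP-D3(BJ)/def2-SVP in the gas phase turned out 2.7 kcal/mol too low.

Now we hold the structures still and vary the method. Keeping the structures of the saddle point and of the minima on both sides as B3LYP-D3(BJ)/def2-SVP gave them, the barrier in electronic energy above the complex of the two partners in the gas phase is 22.0 kcal/mol at B3LYP-D3(BJ)/def2-SVP, 20.6 kcal/mol at B3LYP-D3(BJ)/6-31G(d), 24.9 kcal/mol at M06-2X/6-311+G(d,p), 23.7 kcal/mol at M06-2X/6-31G(d) and 24.7 kcal/mol at ωB97M-V/def2-TZVP.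

We can also measure each method against the one that made the geometries. Beginning with the same functional, from B3LYP-D3(BJ)/def2-SVP to B3LYP-D3(BJ)/6-31G(d)//B3LYP-D3(BJ)/def2-SVP the barrier, counted from the complex of the two partners, falls by 1.4 kcal/mol; both barriers are in electronic energy in the gas phase. Turning to the other functional, from B3LYP-D3(BJ)/def2-SVP to M06-2X/6-31G(d)//B3LYP-D3(BJ)/def2-SVP the barrier, counted from the complex of the two partners, rises by 1.7 kcal/mol; both barriers are in electronic energy in the gas phase. With its extended basis set, from B3LYP-D3(BJ)/def2-SVP to M06-2X/6-311+G(d,p)//B3LYP-D3(BJ)/def2-SVP the barrier, counted from the complex of the two partners, rises by 2.9 kcal/mol; both barriers are in electronic energy in the gas phase.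

Last come the continuum models. On the first of them, going from the gas phase to a conductor-like polarizable continuum model of acetonitrile at B3LYP-D3(BJ)/def2-SVP, in electronic energy, moves the barrier, counted from the complex of the two partners, by 0.3 kcal/mol: the two values count as about the same. Changing the model, going from the gas phase to the SMD (solvation model based on density) continuum model of acetonitrile at B3LYP-D3(BJ)/def2-SVP, in electronic energy, moves the barrier, counted from the complex of the two partners, by 0.2 kcal/mol: the two values count as about the same. Turning to the second solvent, going from the gas phase to a conductor-like polarizable continuum model of toluene at B3LYP-D3(BJ)/def2-SVP, in electronic energy, moves the barrier, counted from the complex of the two partners, by 0.2 kcal/mol: the two values count as about the same. And with its other model, going from the gas phase to the SMD (solvation model based on density) continuum model of toluene at B3LYP-D3(BJ)/def2-SVP, in electronic energy, moves the barrier, counted from the complex of the two partners, by 0.2 kcal/mol: the two values count as about the same.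

That leaves the place where the step leads. The path closes with a reaction energy of -20.9 kcal/mol between the minima at the two ends of the path, in electronic energy at B3LYP-D3(BJ)/def2-SVP in the gas phase. We also find a reaction energy of -28.5 kcal/mol between the minima at the two ends of the path, in electronic energy at ωB97M-V/def2-TZVP//B3LYP-D3(BJ)/def2-SVP in the gas phase. The blind forecast of -29.0 kcal/mol for the reaction energy in electronic energy between the minima at the two ends of the path at ωB97M-V/def2-TZVP//B3LYP-D3(BJ)/def2-SVP in the gas phase turned out 0.5 kcal/mol too low, which counts as a hit.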